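`C/[CH:4]=[C:2](/C)C[C:9](C)(C)[CH:7]=O`

A: Start with the ring in which the bonds change: C2, C4, C7 and C9 make up the ring of four reacting atoms at the saddle point. The step is `C/[CH:4]=[C:2](/C)C[C:9](C)(C)[CH:7]=O>>C[CH:4]([CH:7]=O)[C:2]1(C)C[C:9]1(C)C`.

B: Read it off the reactant for me, `C/C=C(/C)CC(C)(C)C=O`.

A: The formyl carbon C7 sits on the quaternary carbon C9, which also carries two methyl groups. A methylene group links C9 to the alkene carbon C2, and C2 is double-bonded to C4. In this step C9-C7 breaks. C7-C4 forms, so the formyl group ends up on C4. C9-C2 forms as well.

B: And C2-C4 drops to a single bond. C9, the methylene carbon and C2 then close a three-membered ring in `CC(C=O)C1(C)CC1(C)C`.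

A: Yes. The saddle point and the minima on both sides were optimised at B3LYP-D3(BJ)/def2-SVP, and the other levels are single points on those geometries.

B: Then my questions are these. What does leaving out the dispersion term do to the barrier here? What does the change to the other level do? How high is the barrier at each?

A: The convention comes before any answer: energies are given in electronic energy at B3LYP-D3(BJ)/def2-SVP in the gas phase, unless something else is named, and a barrier is counted from the minimum at the reactant end of the path.

B: Shifts before barriers, please, beginning with the level that keeps the basis set.

A: In the calculation, going from B3LYP-D3(BJ)/def2-SVP to B3LYP/def2-SVP//B3LYP-D3(BJ)/def2-SVP, in electronic energy in the gas phase, raises the barrier, counted from the minimum at the reactant end of the path, by 1.2 kcal/mol.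

B: And the level with the other basis set?

A: There, going from B3LYP-D3(BJ)/def2-SVP to ωB97M-V/def2-TZVP//B3LYP-D3(BJ)/def2-SVP, in electronic energy in the gas phase, raises the barrier, counted from the minimum at the reactant end of the path, by 4.0 kcal/mol.

B: Now the barriers themselves, in that order of levels.

A: The geometry's own level yields a 66.2 kcal/mol barrier in electronic energy above the minimum at the reactant end of the path at B3LYP-D3(BJ)/def2-SVP in the gas phase.

B: Next?

A: The first single point comes out as a 67.4 kcal/mol barrier in electronic energy above the minimum at the reactant end of the path at B3LYP/def2-SVP//B3LYP-D3(BJ)/def2-SVP in the gas phase.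

B: And the remaining one?

A: For that one the computed value is a 70.2 kcal/mol barrier in electronic energy above the minimum at the reactant end of the path at ωB97M-V/def2-TZVP//B3LYP-D3(BJ)/def2-SVP in the gas phase.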